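`C/N=[C:5](/N)[C:6](=[O:3])[CH:1]=O`

The bonds C5-C1, to be made, and C6-C5 and C6-C1, to be broken, define the step `C/N=[C:5](/N)[C:6](=[O:3])[CH:1]=O>>[O+:3]#[C-:6].C/N=[C:5](/N)[CH:1]=O`: what barrier does this step have, and how is that barrier corrected?

A carbon-carbon bond forms, two carbon-carbon bonds break and a carbon-oxygen double bond becomes a triple bond: this pattern the step shares with the other members of its class, steps that start from one molecule, all from two public data sets, all recomputed at one level. The sorting looks at the changing bonds and at which of them share an atom, at nothing beyond in the molecule; the members hold up to 10 non-hydrogen atoms.

The reactant is one open-chain molecule built on three linked carbons, C5, C6 and C1. C5 is an imine carbon: it carries an amino group and a double bond to a nitrogen that bears a methyl group. C6, in the middle of the chain, is a ketone carbon, doubly bonded to O3 and singly bonded to C5 and C1. C1 is an aldehyde carbon, with one hydrogen and a double bond to its own oxygen. The step takes C6 out of the chain: C6-C5 and C6-C1 break, and the new single bond C5-C1 joins the two carbons that flanked it. C6-O3 rises to a triple bond. At the saddle point C1, C5 and C6 form a ring of three atoms, and O3 lies outside it. The step gives two molecules. C6 and O3 make up carbon monoxide, drawn with a formal negative charge on C6 and a formal positive charge on O3. In the other product, C5 bears the aldehyde carbon C1 directly.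

In this class one molecule passes through the saddle point; its barriers here are measured from the minimum at the reactant end of the path, at B3LYP-D3(BJ)/def2-SVP, gas phase, on that level's own geometries and harmonic frequencies. No vibration is ever at rest; what all of them keep at absolute zero is the zero-point energy, and its change enters the barrier. A correction of -3.0 kcal/mol leads from this step's barrier of 69.1 kcal/mol in electronic energy to 66.1 kcal/mol with zero-point energy. 36 steps of the class are counted: their median correction is -3.2 kcal/mol, and four of five run from -4.1 kcal/mol to -2.7 kcal/mol; this step's correction lies inside that range. The rule to carry over: electronic barrier less 3.2 kcal/mol gives the barrier with zero-point energy, within 0.9 kcal/mol for at least four in five counted steps. What the median correction gives here, 65.9 kcal/mol, misses the computed 66.1 kcal/mol by 0.2 kcal/mol: inside the margin.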